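`CC(=O)c1cccc(-[c:9]2[n:6][s:7][c:4](=O)[o:3]2)c1>>CC(=O)c1cccc([C:9]#[N+:6][S-:7])c1.O=[C:4]=[O:3]`

`O=[c:4]1[o:3][c:9](-c2cccc(C3CCCC3)c2)[n:6][s:7]1>>O=[C:4]=[O:3].c1cc(C2CCCC2)cc([C:9]#[N+:6][S-:7])c1`

Read from left to right, both reactions drawn here are of one class: each is a loss of carbon dioxide from a 1,3,4-oxathiazol-2-one to a nitrile sulfide.

Both reactants contain the same five-membered heterocycle, built from two carbons, one nitrogen, one sulfur and one oxygen. Around the ring the atoms run C9, N6, S7, C4, O3 and back to C9. C4 also bears a carbonyl oxygen outside the ring, and C9 bears a benzene ring. In both reactions, two ring bonds break, C9-O3 and S7-C4, and no new bond joins atoms that were previously unconnected. The ring thus opens into two fragments. In one fragment, C4-O3 rises to a double bond, and C4, O3 and the carbonyl oxygen make up carbon dioxide. The other fragment is the nitrile sulfide, in which C9-N6 rises to a triple bond. N6 carries a formal positive charge there, and the terminal S7 a formal negative charge. The benzene ring remains on C9 throughout.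

The two reactions differ in one group on that benzene ring: the acetyl member has an acetyl group, and the cyclopentyl member has a cyclopentyl group at the same position. This position is meta to the ring carbon bonded to C9. The group therefore stands neither on an atom that gains or loses a bond nor next to one: the ring carbon bearing it lies three bonds from C9.

The numbers compared are barriers at B3LYP-D3(BJ)/def2-SVP in the gas phase; gaps of 1.0 kcal/mol or less are left uncalled; both kinds of energy rest on the geometries computed at B3LYP-D3(BJ)/def2-SVP, and the harmonic frequencies are computed there too; both members' barriers are counted from the reactant at its lowest located minimum; zero-point-corrected means that the zero-point energy of the harmonic vibrations is added to the electronic energy.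

In electronic energy the barrier is 34.7 kcal/mol for the acetyl member and 33.5 kcal/mol for the cyclopentyl member; between the two lies a gap of 1.2 kcal/mol, the cyclopentyl member being the lower.

In the zero-point-corrected energy the calculation gives 32.6 kcal/mol for the acetyl member and 31.3 kcal/mol for the cyclopentyl member; the cyclopentyl member's is the lower by 1.3 kcal/mol.

The change from electronic energy to the zero-point-corrected energy moves the acetyl member's barrier by -2.1 kcal/mol and the cyclopentyl member's by -2.2 kcal/mol; the cyclopentyl member's barrier less the acetyl member's makes a gap of -1.2 kcal/mol before the change and of -1.3 kcal/mol after, a move of 0.1 kcal/mol.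

Among 189 counted pairs that 157 reactions of the class form, a single barrier moves by a median of 2.1 kcal/mol, the gap of a pair by a median of 0.1 kcal/mol, signs left aside; eight of ten gaps stay within 0.1 kcal/mol; counted over the 73 pairs whose gap is called in electronic energy: the same order in the zero-point-corrected energy in 69, the other order in none, too close to call in 4; this pair is among those counted.

When a further pair of the class is taken up, the gap in the zero-point-corrected energy is usually found within 0.1 kcal/mol of the gap in electronic energy; a single barrier is another matter: its median move, 2.1 kcal/mol, is at least twice the gap's, 0.1 kcal/mol; these numbers are on the change of the kind of energy alone, not on how true the harmonic treatment is.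

With 0.1 kcal/mol, the move of this pair's gap lies within the allowance of 0.1 kcal/mol; and the order stands: the lower barrier is the cyclopentyl member's in electronic energy and in the zero-point-corrected energy.

How often such an estimate holds was counted on some computed cases of the class; for further cases it may hold less often.

B3LYP-D3(BJ)/def2-SVP puts the electronic barriers too low: on the same geometries ωB97M-V/def2-TZVP gives 42.3 kcal/mol for the acetyl member and 41.0 kcal/mol for the cyclopentyl member.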